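The bonds at stake in `C[C:5](C)=[C:7](C)C.N[CH2:4][NH2:6]>>[H]/[N:6]=[CH:4]/N.C[CH:5](C)[CH:7](C)C` are H4-C5 and H6-C7, which form, and C4-H4 and N6-H6, which break. This step is classed by the bonds that change in it: two carbon-hydrogen bonds form, a carbon-hydrogen bond breaks, a hydrogen-nitrogen bond breaks, a carbon-nitrogen single bond becomes a double bond and a carbon-carbon double bond becomes a single bond; the other members are steps that start from two molecules, taken from a public data set and computed anew, that share this pattern. The class takes in which changing bonds share an atom and leaves out all else in a structure; in size the members go up to 10 non-hydrogen atoms. One reactant is tetramethylethylene: C5 and C7 are joined by the double bond, and each of them carries two methyl groups. The other is methanediamine, in which the saturated carbon C4 bears H4, a second hydrogen, the nitrogen N6 and an unlabelled amino group. N6 carries H6 and a second hydrogen. H4 passes from C4 to C5, and H6 passes from N6 to C7, one hydrogen to each end of the alkene's double bond. At the saddle point the reacting atoms H4, C4, N6, H6, C7 and C5 form a ring of six atoms. C5-C7 drops to a single bond, and C4-N6 rises to a double bond. The products are formamidine, in which C4 bears one hydrogen and the amino group beside its double bond to N6, and a saturated hydrocarbon, in which C5 and C7 each bear a new hydrogen beside their two methyl groups. Geometries from B3LYP-D3(BJ)/def2-SVP; on them electronic energies in the gas phase, barriers from the separated molecules. -7.7 kcal/mol: by so much this step's barrier moves from B3LYP/def2-SVP, 43.3 kcal/mol, to B3LYP-D3(BJ)/def2-SVP, 35.6 kcal/mol. Eight of ten of the 62 steps of its class computed alike show a move between -6.9 kcal/mol and -4.6 kcal/mol, with a median of -5.6 kcal/mol: this step lies under the lower end of that span. A next step of this class computed alike: its barrier at B3LYP/def2-SVP plus the class's median, give or take 1.3 kcal/mol, is what to expect at B3LYP-D3(BJ)/def2-SVP: it held in eight of ten or more of these steps. This step's own barriers, 43.3 kcal/mol at B3LYP/def2-SVP and 35.6 kcal/mol at B3LYP-D3(BJ)/def2-SVP, differ by 7.7 kcal/mol; adding the median gives 37.7 kcal/mol and leaves 2.1 kcal/mol: outside the allowance. This step is one of the 62 steps counted.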